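`C[S:8][O:4][CH2:3][C:9]#[C:7]c1ccccc1Cl`

Five atoms make up the ring in which the bonds change: S8, O4, C3, C9 and C7 in `C[S:8][O:4][CH2:3][C:9]#[C:7]c1ccccc1Cl>>C[S@@:8](=[O:4])[C:7](c1ccccc1Cl)=[C:9]=[CH2:3]`. The reactant is an open chain that runs through those five atoms in that order. S8 bears a methyl group and is bonded to O4, and O4 links it to the methylene carbon C3. C3 is bonded to the alkyne carbon C9, and C9 is triple-bonded to C7. C7 bears a benzene ring, with a chlorine on the ring carbon next to the point of attachment. Sulfur reaches the far end of the alkyne, where the new bond C7-S8 forms. Within the chain, C3-O4 breaks. O4-S8 rises to a double bond. C9-C3 rises to a double bond, and C7-C9 goes from a triple to a double bond. What is new in the product is a row of two carbon-carbon double bonds sharing C9, an allene, whose end carbon C3 is now a methylene end and whose other end carbon C7 now bears sulfur beside the benzene ring. S8 is now a sulfoxide sulfur.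

This reaction's class has a card (the numbers of one class's reactions, counted together), which rests on 35 reactions of our own computing; each is, as drawn, a [2,3]-sigmatropic rearrangement of a propargylic sulfenate to an allenyl sulfoxide; they all start from a propargylic methanesulfenate with a group on the alkyne's end carbon or the carbon that bears oxygen, or a propargylic sulfenate with a group on the alkyne's end carbon and a CH2 group on sulfur. The level is ωB97M-V/def2-TZVP//B3LYP-D3(BJ)/def2-SVP in the gas phase, the energies are electronic, and a barrier counts from the minimum at the reactant end of the path. Eight of ten barriers of the card lie between 15.6 kcal/mol and 23.9 kcal/mol; the median is 22.0 kcal/mol. How far the median of the others carries as an estimate, the members show: left out in turn and given it, they are missed by 1.9 kcal/mol on the mean; for 74% of them it lies within two kcal/mol. The card's estimate for this reaction, made without it, comes to 22.0 kcal/mol. Calculated, this reaction's barrier is 23.8 kcal/mol. Against the card's middle eight tenths this barrier lies at the span's upper edge, within 0.1 kcal/mol of that end. The estimate is 1.8 kcal/mol too low; this miss is about as large as the card's mean error, 1.9 kcal/mol. At the saddle point, eight of ten of the card's reactions show C7-S8 at 2.08 Å to 2.57 Å; estimate 2.31 Å, calculation 2.37 Å; eight of ten of the card's reactions show C3-O4 at 1.77 Å to 1.97 Å; estimate 1.92 Å, calculation 2.03 Å.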